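Both reactions start from the same nitrone, `CC/[CH:2]=[N+:7](/C)[O-:8]`, with an ethyl group on C2, a methyl group on N7 and O8 as the other end of the dipole. The methoxy member takes the alkene `CO[C:4](C)=[CH2:5]`, in which C4 bears a methyl group and a methoxy group and C5 is a bare methylene end. The trifluoromethyl member takes the alkene `C[C:4](C(F)(F)F)=[CH2:5]`, with the trifluoromethyl group on C4 in place of the methoxy group. The reaction as drawn for the methoxy member is `CC/[CH:2]=[N+:7](/C)[O-:8].CO[C:4](C)=[CH2:5]>>CC[C@@H:2]1[N:7](C)[O:8][CH2:5][C@:4]1(C)OC`. Two bonds form, C2-C4 and O8-C5. The one change in structure stands on C4, an atom that gains a bond, while the methyl group beside it and everything on the nitrone stay as they are.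

From these structures alone the forecaster reasoned that the nitrone would be a rather nucleophilic dipole. It reasoned that the methoxy alkene would be electron-rich as well. The forecaster argued that pairing C2 with the oxygen-bearing carbon would be the mismatched orientation for such a partner. A donor meeting a donor should weaken the whole interaction. The trifluoromethyl alkene was expected to be electron-poor. The forecaster reasoned that the controlling interaction would then run from the filled orbital of the nitrone into the empty orbital of the alkene. The larger lobe of that orbital was expected to sit on C5, and that would suit O8 on C5 with C2 on C4. The forecaster concluded that both effects should point the same way. It expected the trifluoromethyl member to have the lower barrier by a clear margin.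

What follows is electronic energy at ωB97M-V/def2-TZVP on geometries from B3LYP-D3(BJ)/def2-SVP in the gas phase, with each barrier counted from the separated molecules, wherever nothing else is named. The members are compared by their endo transition states, and the exo ones are left out. Endo and exo go by the alkene's methyl group here, and not by its trifluoromethyl or ether group. The blind forecast that the trifluoromethyl member would have the lower barrier holds: the barrier in electronic energy above the separated molecules at ωB97M-V/def2-TZVP//B3LYP-D3(BJ)/def2-SVP in the gas phase for the methoxy member, 26.5 kcal/mol, is higher than that for the trifluoromethyl member, 16.8 kcal/mol. As to the size of the difference, the blind forecast of 3.5 kcal/mol for the gap by which the trifluoromethyl member would lie below the other, both barriers taken in electronic energy above the separated molecules at ωB97M-V/def2-TZVP//B3LYP-D3(BJ)/def2-SVP in the gas phase, came out 6.2 kcal/mol too small. The barrier in electronic energy above the separated molecules at ωB97M-V/def2-TZVP//B3LYP-D3(BJ)/def2-SVP in the gas phase of the trifluoromethyl member lies 9.7 kcal/mol below that of the methoxy member. The barrier in electronic energy above the separated molecules at B3LYP-D3(BJ)/def2-SVP in the gas phase for the methoxy member, 20.0 kcal/mol, is higher than that for the trifluoromethyl member, 10.7 kcal/mol.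

Now the two transition states, taken bond by bond. The charges are IAO charges and the bond orders are of Wiberg's kind, in the IAO basis, at B3LYP-D3(BJ)/def2-SVP. The varied group stands on C4. The bond to ask about next is C2-C4, the one that reaches that atom. C2-C4 has covered 44% of the way to its product bond order at the transition state of the methoxy member, and C2-C4 has covered 39% of the way to its product bond order at the transition state of the trifluoromethyl member. Then comes O8-C5, the new bond at the methylene end. O8-C5 and C2-C4 are about equally far along at the transition state of the trifluoromethyl member. The two members are about the same in the share of its change in bond order that O8-C5 has made and the charge on O8, all at the transition state. Along the path as a whole, the transition state is central in both members.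

The products are `CC[C@@H:2]1[N:7](C)[O:8][CH2:5][C@:4]1(C)OC` and `CC[C@@H:2]1[N:7](C)[O:8][CH2:5][C@:4]1(C)C(F)(F)F`, each with C4 bonded to C2, C5, the methyl group and the varied group. At the end of the step, the reaction energy in electronic energy between the separate, relaxed molecules of the two sides at ωB97M-V/def2-TZVP//B3LYP-D3(BJ)/def2-SVP in the gas phase for the methoxy member, -23.4 kcal/mol, is higher than that for the trifluoromethyl member, -28.4 kcal/mol.

Two charges remain to be read, at the alkene carbons. On C4, which carries the varied group, the charge on C4 at the transition state of the trifluoromethyl member, -0.11 e, is more negative than that at the transition state of the methoxy member, 0.16 e. On the methylene end, the charge on C5 at the transition state of the trifluoromethyl member, -0.19 e, is more positive than that at the transition state of the methoxy member, -0.26 e. Does the charge on C5 go along with the barrier in this pair?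

In this pair the lower barrier in electronic energy above the separated molecules at ωB97M-V/def2-TZVP//B3LYP-D3(BJ)/def2-SVP in the gas phase goes with the less negative charge on C5 at the transition state.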